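The ring of atoms in which the bonds change at the saddle point has five members, and it is assembled from the two molecules of `[CH:9]#[N+:8][NH-:5].c1ccc(/[CH:6]=[N:1]/C2CC2)cc1>>c1ccc([C@@H:6]2[NH:5][N:8]=[CH:9][N:1]2C2CC2)cc1`. C9, N8 and N5 come from `C#[N+][NH-]`; C6 and N1 come from `C(=N\C1CC1)/c1ccccc1`. As drawn, from left to right, this step is a 1,3-dipolar cycloaddition of a nitrile imine to an imine.

What must change in the drawing? On the left, C9 carries one hydrogen and is triply bonded to N8, which bears the formal positive charge. N8 is joined to N5, which bears the formal negative charge and one hydrogen. In the other molecule, C6 carries a phenyl ring and is doubly bonded to N1, which carries a cyclopropyl group. Two bonds form: C9-N1 and N5-C6. C9-N8 is drawn as a double bond on the product side, and N1-C6 drops to a single bond. The product is a ring of five atoms with no formal charges.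

Where do the structures come from? The saddle point and the minima on both sides were optimised at B3LYP-D3(BJ)/def2-SVP. The two other levels, B3LYP-D3(BJ)/def2-TZVP and PBE0-D3(BJ)/def2-SVP, are single points on those geometries. Here the level is B3LYP-D3(BJ)/def2-SVP in the gas phase, energies are told in electronic energy and a barrier is measured from the separated molecules, save where something else is named.

What does a change of basis set do to the barrier of this step? In the calculation, set against B3LYP-D3(BJ)/def2-SVP, B3LYP-D3(BJ)/def2-TZVP//B3LYP-D3(BJ)/def2-SVP raises the barrier, counted from the separated molecules, by 2.2 kcal/mol; both barriers are in electronic energy in the gas phase.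

And a change of functional, with the basis set kept? For this saddle point, set against B3LYP-D3(BJ)/def2-SVP, PBE0-D3(BJ)/def2-SVP//B3LYP-D3(BJ)/def2-SVP moves the barrier, counted from the separated molecules, by 0.4 kcal/mol: the two values count as about the same; both barriers are in electronic energy in the gas phase.

How high is the barrier itself at each level? Level by level, with the saddle point and the minima on both sides kept as optimised at B3LYP-D3(BJ)/def2-SVP, the barrier in electronic energy above the separated molecules in the gas phase comes to 4.7 kcal/mol at B3LYP-D3(BJ)/def2-SVP, 6.9 kcal/mol at B3LYP-D3(BJ)/def2-TZVP and 4.3 kcal/mol at PBE0-D3(BJ)/def2-SVP.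

What separates the two ends of the step, the separate molecules on the left and the ring product on the right? The step has a reaction energy of -53.3 kcal/mol in electronic energy between the separate, relaxed molecules of the two sides at B3LYP-D3(BJ)/def2-SVP in the gas phase. The same two ends then show a reaction energy of -47.6 kcal/mol in electronic energy between the separate, relaxed molecules of the two sides at B3LYP-D3(BJ)/def2-TZVP//B3LYP-D3(BJ)/def2-SVP in the gas phase. The third level gives a reaction energy of -62.5 kcal/mol in electronic energy between the separate, relaxed molecules of the two sides at PBE0-D3(BJ)/def2-SVP//B3LYP-D3(BJ)/def2-SVP in the gas phase. Outside that comparison, ωB97M-V/def2-TZVP, which benchmarks usually find more accurate, gives this step a reaction energy of -59.8 kcal/mol on the same geometries.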